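Start with what the drawing settles, before any energy is allowed in. The reaction as drawn is `CS/[CH:8]=[CH:4]/[CH:9]=[CH2:2].C[C:3](C=O)=[CH2:1]>>CS[C@H:8]1[CH:4]=[CH:9][CH2:2][C@:3](C)(C=O)[CH2:1]1`, with the diene `[CH2:2]=[CH:9]/[CH:4]=[CH:8]/SC` meeting `[CH2:1]=[C:3](C)C=O`. Two bonds form, C2-C3 and C8-C1, and the product ring has six atoms. In that ring C9-C4 rises to a double bond, while C4-C8, C2-C9 and C3-C1 each drop to a single bond. C2 and C1 are bare methylene ends, and C3 bears a methyl group and the formyl group. C8 bears the group that varies: methylthio here, methoxy in the second member, whose diene is `C=C/C=C/OC`. The change sits directly on an atom that gains a bond.

What should putting sulfur in the place of oxygen do to the barrier? The forecaster reasoned that the sulfur lone pair would start from a higher level and push the diene's frontier orbital up further than the oxygen lone pair. It argued that sulfur's polarizability should let the diene respond to the approaching dienophile. The forecaster concluded that the methylthio member should reach its transition state more easily, and it guessed a figure for the gap.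

Unless the sentence names something else, read every energy as electronic energy at ωB97M-V/def2-TZVP on geometries from B3LYP-D3(BJ)/def2-SVP in the gas phase and every barrier as measured from the separated molecules. On the direction of the effect: the blind forecast that the methylthio member would have the lower barrier holds: the barrier in electronic energy above the separated molecules at ωB97M-V/def2-TZVP//B3LYP-D3(BJ)/def2-SVP in the gas phase for the methoxy member, 21.7 kcal/mol, is higher than that for the methylthio member, 20.4 kcal/mol. The blind forecast of 1.5 kcal/mol for the gap by which the methylthio member would lie below the other, both barriers taken in electronic energy above the separated molecules at ωB97M-V/def2-TZVP//B3LYP-D3(BJ)/def2-SVP in the gas phase, came out 0.2 kcal/mol too large, which counts as a hit. Between the two members, the barrier in electronic energy above the separated molecules at ωB97M-V/def2-TZVP//B3LYP-D3(BJ)/def2-SVP in the gas phase of the methylthio member lies 1.3 kcal/mol below that of the methoxy member.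

What has to be known about each transition state, beginning with the new bond at the carbon that carries the group? Charges are IAO charges and bond orders are Wiberg bond orders in the IAO basis, at B3LYP-D3(BJ)/def2-SVP. C8-C1 is further along than C2-C3 at the transition state of the methylthio member, and at the transition state of the methoxy member, C2-C3 is less advanced than C8-C1. The transition state is early in both members.

How far has each new bond come in the two members, and what charge sits at the far end of the diene and on its partner there? The two members are about the same in the share of its change in bond order that C2-C3 has made, the share of its change in bond order that C8-C1 has made, the charge on C2 and the charge on C3, all at the transition state.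

And what charge does the carbon carrying the group hold in each member? The charge on C8 at the transition state of the methoxy member, 0.11 e, is more positive than that at the transition state of the methylthio member, -0.20 e. Across the new bond stands C1 with a charge of -0.27 e at the transition state of the methoxy member, and the methylthio member has C1 with a charge of -0.25 e at the transition state of the methylthio member.

Where does the step end? The reaction energy in electronic energy between the separate, relaxed molecules of the two sides at ωB97M-V/def2-TZVP//B3LYP-D3(BJ)/def2-SVP in the gas phase for the methylthio member, -41.8 kcal/mol, is lower than that for the methoxy member, -38.1 kcal/mol.

One check remains: what do the barriers look like with the method used for the geometries? The barrier in electronic energy above the separated molecules at B3LYP-D3(BJ)/def2-SVP in the gas phase for the methylthio member, 13.7 kcal/mol, is lower than that for the methoxy member, 15.1 kcal/mol.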